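In `CC[N:7](/[CH:8]=[N:5]/CC#N)[C:4](C)=O>>CC/[N:7]=[CH:8]/[N:5](CC#N)[C:4](C)=O` the bond C4-N5 has to form and the bond C4-N7 has to break. The acetyl carbon C4 leaves N7, which carries the ethyl group, and arrives at N5, which carries the cyanomethyl group. C8 stands between the two nitrogens and stays bonded to both on each side of the arrow. N7-C8 rises to a double bond, and C8-N5 drops to a single bond. The step drawn here, read from left to right, is a 1,3-shift of an acyl group between the two nitrogens of an amidine. The saddle point between `CCN(/C=N/CC#N)C(C)=O` and `CC/N=C/N(CC#N)C(C)=O` and the minima on both sides were optimised at B3LYP-D3(BJ)/def2-SVP; every other level here is a single point on those structures. How high does the saddle point stand above the reactant? What reaction energy separates the two sides of the arrow? How far do these two numbers differ from one level to another?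

Energies are given in electronic energy at B3LYP-D3(BJ)/def2-SVP in the gas phase and a barrier is counted from the reactant at its lowest located minimum, unless something else is named. The acyl shift has a barrier of 41.0 kcal/mol above the reactant at its lowest located minimum, in electronic energy at B3LYP-D3(BJ)/def2-SVP in the gas phase. Its two ends are separated by a 0.8 kcal/mol reaction energy between the reactant and the product, each at its lowest located minimum, in electronic energy at B3LYP-D3(BJ)/def2-SVP in the gas phase.

The basis set comes next. B3LYP-D3(BJ)/def2-TZVP carries the functional name of the optimisation and a different basis set. The single point on the saddle point and minima yields a barrier of 40.9 kcal/mol above the reactant at its lowest located minimum, in electronic energy at B3LYP-D3(BJ)/def2-TZVP//B3LYP-D3(BJ)/def2-SVP in the gas phase. For the two ends of the step there is a 1.4 kcal/mol reaction energy between the reactant and the product, each at its lowest located minimum, in electronic energy at B3LYP-D3(BJ)/def2-TZVP//B3LYP-D3(BJ)/def2-SVP in the gas phase. Set against B3LYP-D3(BJ)/def2-SVP, B3LYP-D3(BJ)/def2-TZVP//B3LYP-D3(BJ)/def2-SVP moves the barrier, counted from the reactant at its lowest located minimum, by 0.1 kcal/mol: the two values count as about the same; both barriers are in electronic energy in the gas phase.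

B3LYP/6-31G(d) is the third level with a B3LYP name in this series. Here the acetyl transfer has a barrier of 41.6 kcal/mol above the reactant at its lowest located minimum, in electronic energy at B3LYP/6-31G(d)//B3LYP-D3(BJ)/def2-SVP in the gas phase. Its two ends show a 1.2 kcal/mol reaction energy between the reactant and the product, each at its lowest located minimum, in electronic energy at B3LYP/6-31G(d)//B3LYP-D3(BJ)/def2-SVP in the gas phase. Set against B3LYP-D3(BJ)/def2-SVP, B3LYP/6-31G(d)//B3LYP-D3(BJ)/def2-SVP moves the barrier, counted from the reactant at its lowest located minimum, by 0.6 kcal/mol: the two values count as about the same; both barriers are in electronic energy in the gas phase.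

What happens when the basis set stays and the functional is exchanged? PBE0-D3(BJ)/def2-SVP is such a case. The saddle point now stands at a barrier of 40.3 kcal/mol above the reactant at its lowest located minimum, in electronic energy at PBE0-D3(BJ)/def2-SVP//B3LYP-D3(BJ)/def2-SVP in the gas phase. The two sides of the arrow are separated by a 0.9 kcal/mol reaction energy between the reactant and the product, each at its lowest located minimum, in electronic energy at PBE0-D3(BJ)/def2-SVP//B3LYP-D3(BJ)/def2-SVP in the gas phase. Set against B3LYP-D3(BJ)/def2-SVP, PBE0-D3(BJ)/def2-SVP//B3LYP-D3(BJ)/def2-SVP moves the barrier, counted from the reactant at its lowest located minimum, by 0.7 kcal/mol: the two values count as about the same; both barriers are in electronic energy in the gas phase.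

The remaining level differs from the level of the optimisation in both functional and basis set. The single point on the saddle point and minima returns a barrier of 44.1 kcal/mol above the reactant at its lowest located minimum, in electronic energy at M06-2X/6-311+G(d,p)//B3LYP-D3(BJ)/def2-SVP in the gas phase. The two ends of the step show a 1.7 kcal/mol reaction energy between the reactant and the product, each at its lowest located minimum, in electronic energy at M06-2X/6-311+G(d,p)//B3LYP-D3(BJ)/def2-SVP in the gas phase. Set against B3LYP-D3(BJ)/def2-SVP, M06-2X/6-311+G(d,p)//B3LYP-D3(BJ)/def2-SVP raises the barrier, counted from the reactant at its lowest located minimum, by 3.1 kcal/mol; both barriers are in electronic energy in the gas phase.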